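The bonds to be made and broken stand in the labelled reaction `COC[CH2:9][OH:6].CC(C)/[CH:3]=[N:7]/C>>COC[CH:9]=[O:6].CC(C)[CH2:3][NH:7]C`: H9-C9 and O6-H6 break, while H9-C3 and H6-N7 form. As drawn, from left to right, this step is an uncatalysed transfer of two hydrogens from an alcohol to an imine. In the alcohol `COC[CH2:9][OH:6]`, C9 carries H9 and its neighbour O6 carries H6. In the imine `C/[N:7]=[CH:3]/C(C)C`, C3 is doubly bonded to N7. H9 travels from C9 to C3, and H6 travels from O6 to N7. Six atoms take part in these changes: H9, H6, C9, O6, C3 and N7. C9-O6 rises to a double bond, and C3-N7 drops to a single bond. The products are the aldehyde `COC[CH:9]=[O:6]` and the amine `C[NH:7][CH2:3]C(C)C`. The methoxy group stays on the carbon next to C9, the isopropyl group stays on C3, and the methyl group stays on N7.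

The saddle point of this step and the minima on both sides were optimised at B3LYP-D3(BJ)/def2-SVP, and each other level named below is a single point on those geometries. How high is the barrier at the level of the geometry? What do the other levels give for this same saddle point? What reaction energy belongs to each level? And how far does each barrier lie from the one at the level of the geometry?

The setting, unless another is named: electronic energy, B3LYP-D3(BJ)/def2-SVP, the gas phase, with a barrier measured from the separated molecules. The step has an 18.9 kcal/mol barrier in electronic energy above the separated molecules at B3LYP-D3(BJ)/def2-SVP in the gas phase. The same functional with another basis set gives a 20.6 kcal/mol barrier in electronic energy above the separated molecules at B3LYP-D3(BJ)/6-31G(d)//B3LYP-D3(BJ)/def2-SVP in the gas phase. With that basis set kept and a second functional in place, the calculation yields a 26.8 kcal/mol barrier in electronic energy above the separated molecules at M06-2X/6-31G(d)//B3LYP-D3(BJ)/def2-SVP in the gas phase. A third functional gives a 26.8 kcal/mol barrier in electronic energy above the separated molecules at ωB97X-D/6-311+G(d,p)//B3LYP-D3(BJ)/def2-SVP in the gas phase. The same functional in a further basis set has a 27.2 kcal/mol barrier in electronic energy above the separated molecules at ωB97X-D/def2-TZVP//B3LYP-D3(BJ)/def2-SVP in the gas phase. A fourth functional, in that same basis set, gives a 29.7 kcal/mol barrier in electronic energy above the separated molecules at ωB97M-V/def2-TZVP//B3LYP-D3(BJ)/def2-SVP in the gas phase.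

Now the reaction energies, taken in the same order of levels, for the two molecules on each side of the reaction. The opening pair of entries is a -0.8 kcal/mol reaction energy in electronic energy between the separate, relaxed molecules of the two sides at B3LYP-D3(BJ)/def2-SVP in the gas phase and a -1.1 kcal/mol reaction energy in electronic energy between the separate, relaxed molecules of the two sides at B3LYP-D3(BJ)/6-31G(d)//B3LYP-D3(BJ)/def2-SVP in the gas phase. The second functional has a -0.1 kcal/mol reaction energy in electronic energy between the separate, relaxed molecules of the two sides at M06-2X/6-31G(d)//B3LYP-D3(BJ)/def2-SVP in the gas phase. The third functional, in its two basis sets, gives a -0.2 kcal/mol reaction energy in electronic energy between the separate, relaxed molecules of the two sides at ωB97X-D/6-311+G(d,p)//B3LYP-D3(BJ)/def2-SVP in the gas phase and a -0.6 kcal/mol reaction energy in electronic energy between the separate, relaxed molecules of the two sides at ωB97X-D/def2-TZVP//B3LYP-D3(BJ)/def2-SVP in the gas phase. The fourth functional closes the series with a 0.7 kcal/mol reaction energy in electronic energy between the separate, relaxed molecules of the two sides at ωB97M-V/def2-TZVP//B3LYP-D3(BJ)/def2-SVP in the gas phase.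

What remains is the distance of each barrier from the one at the level of the geometry, again in the same order. For the change of basis set alone, with B3LYP-D3(BJ)/def2-SVP as the reference, B3LYP-D3(BJ)/6-31G(d)//B3LYP-D3(BJ)/def2-SVP gives a barrier, counted from the separated molecules, that is 1.7 kcal/mol higher, in electronic energy in the gas phase. For the second functional, with B3LYP-D3(BJ)/def2-SVP as the reference, M06-2X/6-31G(d)//B3LYP-D3(BJ)/def2-SVP gives a barrier, counted from the separated molecules, that is 7.9 kcal/mol higher, in electronic energy in the gas phase. For the third functional, with B3LYP-D3(BJ)/def2-SVP as the reference, ωB97X-D/6-311+G(d,p)//B3LYP-D3(BJ)/def2-SVP gives a barrier, counted from the separated molecules, that is 7.9 kcal/mol higher, in electronic energy in the gas phase. In its further basis set, with B3LYP-D3(BJ)/def2-SVP as the reference, ωB97X-D/def2-TZVP//B3LYP-D3(BJ)/def2-SVP gives a barrier, counted from the separated molecules, that is 8.3 kcal/mol higher, in electronic energy in the gas phase. For the fourth functional, with B3LYP-D3(BJ)/def2-SVP as the reference, ωB97M-V/def2-TZVP//B3LYP-D3(BJ)/def2-SVP gives a barrier, counted from the separated molecules, that is 10.8 kcal/mol higher, in electronic energy in the gas phase.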